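Two molecules go in and one comes out: `Clc1ccc([CH:4]=[N+:7]=[N-:6])cc1.COC(=O)OC[C:2]#[CH:5]>>COC(=O)OC[C:2]1=[CH:5][C@@H:4](c2ccc(Cl)cc2)[N:7]=[N:6]1`. What sits on the reacting atoms? C4 carries a hydrogen and the para-chlorophenyl ring, and it is bonded to N7, which in turn is bonded to the terminal N6. C5 is the end of the alkyne and carries a hydrogen. Its neighbour C2 carries the methylene group that leads through oxygen to the methyl carbonate group. As drawn, from left to right, this step is a 1,3-dipolar cycloaddition of a diazo compound to an alkyne.

Which bonds have to change? C4-C5 forms and N6-C2 forms in the same step, and a ring of five atoms closes in the product: C2, C5, C4, N7 and N6. C4-N7 drops to a single bond, and C5-C2 is drawn triple on the left and double on the right. Three things remain open. How high is the barrier? What energy separates the two sides? And how much do those numbers depend on the level?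

Where do the structures come from? The saddle point and the minima on both sides were optimised at B3LYP-D3(BJ)/def2-SVP, and each other level here is a single point on those geometries. At the saddle point, the reacting atoms form a ring of five atoms. The setting, unless another is named: electronic energy, B3LYP-D3(BJ)/def2-SVP, the gas phase, with a barrier measured from the separated molecules.

What is the height of the pass on the geometry's own level? The calculation arrives at a barrier of 10.3 kcal/mol in electronic energy above the separated molecules at B3LYP-D3(BJ)/def2-SVP in the gas phase. The whole step comes to a -52.8 kcal/mol reaction energy in electronic energy between the separate, relaxed molecules of the two sides at B3LYP-D3(BJ)/def2-SVP in the gas phase.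

A sceptic next asks what one number is worth alone. Another functional on the same basis set comes first. On those geometries it yields a barrier of 9.6 kcal/mol in electronic energy above the separated molecules at PBE0-D3(BJ)/def2-SVP//B3LYP-D3(BJ)/def2-SVP in the gas phase. For the two sides it yields a -61.2 kcal/mol reaction energy in electronic energy between the separate, relaxed molecules of the two sides at PBE0-D3(BJ)/def2-SVP//B3LYP-D3(BJ)/def2-SVP in the gas phase. How large is the shift? From B3LYP-D3(BJ)/def2-SVP to PBE0-D3(BJ)/def2-SVP//B3LYP-D3(BJ)/def2-SVP the barrier, counted from the separated molecules, moves by 0.7 kcal/mol: the two values count as about the same; both barriers are in electronic energy in the gas phase.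

What of a third functional, still on that basis set? Here the calculation has a barrier of 13.5 kcal/mol in electronic energy above the separated molecules at ωB97X-D/def2-SVP//B3LYP-D3(BJ)/def2-SVP in the gas phase. Between the two sides stands a -59.1 kcal/mol reaction energy in electronic energy between the separate, relaxed molecules of the two sides at ωB97X-D/def2-SVP//B3LYP-D3(BJ)/def2-SVP in the gas phase. The shift needs stating too: from B3LYP-D3(BJ)/def2-SVP to ωB97X-D/def2-SVP//B3LYP-D3(BJ)/def2-SVP the barrier, counted from the separated molecules, rises by 3.2 kcal/mol; both barriers are in electronic energy in the gas phase.

One question is left: what happens when the basis set changes as well? On those geometries the last level brings a barrier of 14.0 kcal/mol in electronic energy above the separated molecules at ωB97X-D/6-311+G(d,p)//B3LYP-D3(BJ)/def2-SVP in the gas phase. For the whole step it brings a -56.1 kcal/mol reaction energy in electronic energy between the separate, relaxed molecules of the two sides at ωB97X-D/6-311+G(d,p)//B3LYP-D3(BJ)/def2-SVP in the gas phase. Against the geometry's own level, from B3LYP-D3(BJ)/def2-SVP to ωB97X-D/6-311+G(d,p)//B3LYP-D3(BJ)/def2-SVP the barrier, counted from the separated molecules, rises by 3.7 kcal/mol; both barriers are in electronic energy in the gas phase.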